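What has to change in `N=[C:4]=[N:9][CH:1](O)[CH:6]=O>>[H]/N=[C:4](\[N:9]=[CH:1]/O)[CH:6]=O`, and how high is the barrier to it?

C4-C6 has to form and C1-C6 has to break. What is called its class here: steps of two public data sets, computed anew, whose bonds form, break and change in order between the same elements and in the same pattern as this one's.

Now look at the reactant one atom at a time. C4 is the central carbon of a carbodiimide: it carries two double bonds, one to N9 and one to a terminal nitrogen that bears a hydrogen. N9 has a single bond to C1. C1 is a saturated carbon with four different neighbours: N9, C6, a hydroxyl group and a hydrogen. C6 is the carbon of a formyl group, with a double bond to oxygen and a hydrogen of its own, and C1-C6 is its one link to the rest of the molecule. Neither structure carries a formal charge, and both contain the same atoms, so this is an isomerisation.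

The formyl group leaves C1 and arrives on C4, two bonds away through N9. C6 bears its oxygen and its hydrogen on both sides of the arrow. Now count the bonds at each carbon. C1 gives up its bond to C6, and C1-N9 rises to a double bond. C4 takes up the bond to C6, and C4-N9 drops to a single bond. At the saddle point the reacting atoms C1, N9, C4 and C6 form a ring of four atoms. In the product, C4 bears the formyl group, N9 and the imine nitrogen, while C1, now double-bonded to N9, bears the hydroxyl group and a hydrogen.

Counted from the minimum at the reactant end of the path: electronic energies, gas phase, geometries from B3LYP-D3(BJ)/def2-SVP throughout. This step's barrier is 70.8 kcal/mol at B3LYP/def2-SVP and 70.2 kcal/mol at B3LYP-D3(BJ)/def2-SVP: it moves by -0.6 kcal/mol. Eight of ten of the 135 steps of its class computed alike show a move between -1.4 kcal/mol and +0.3 kcal/mol, with a median of -0.6 kcal/mol: this step lies inside that span. The barrier at B3LYP/def2-SVP with the class's median added came within 0.9 kcal/mol of the barrier at B3LYP-D3(BJ)/def2-SVP in eight of ten or more of these steps: allow for as much on a next step of the class. For this step the sum is 70.2 kcal/mol and the barrier at B3LYP-D3(BJ)/def2-SVP 70.2 kcal/mol: 0.0 kcal/mol apart, within the allowance; with nothing added the two barriers lie 0.6 kcal/mol apart; this step is itself among the 135 steps counted.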